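`C/[CH:5]=[CH:7]/[CH:3]=[CH:4]/C#N.C[CH:9]=[O:6]`

Let us start where the forecaster started, with nothing but the two drawings on the board. The forecaster reasoned that this would be a ring closure in which the aldehyde carbonyl supplies two atoms and the conjugated chain supplies four. The forecaster thought the cyano group would leave the chain short of electrons. It reasoned that C5 would be the end open to attack by the carbonyl oxygen. The forecaster concluded that the carbon-oxygen contact would be the tighter one at the saddle point, and that the carbon-carbon contact would be the longer one. On the energy side, the forecaster argued that a plain aldehyde should be a reluctant partner for such a chain, and that the climb should be well above that of a classic activated cycloaddition. The forecaster judged that the bonds would be partly made to a middling degree, and that the transition state would be central.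

Now we read the structures ourselves. To fix names, partner A is `C/[CH:5]=[CH:7]/[CH:3]=[CH:4]/C#N`, which bears C3, C4, C5 and C7, and partner B is `C[CH:9]=[O:6]`, which bears O6 and C9. In the product `C[C@@H:5]1[CH:7]=[CH:3][C@H:4](C#N)[C@H:9](C)[O:6]1` we see a ring of six atoms, one of them oxygen. C4-C9 forms and C5-O6 forms. C3-C7 rises to a double bond. C4-C3 drops to a single bond, C7-C5 drops to a single bond, and C9-O6 drops to a single bond. C4 carries the cyano group, while C5 and C9 each carry a methyl group.

We go to the geometry of the saddle point next, an endo arrangement in which the reacting atoms form a ring of six atoms. The optimised structure has C4-C9 measuring 2.10 Å at the transition state. The forecast of 2.30 Å for C4-C9 is 0.20 Å longer than the calculated value. For the other new contact the calculation finds C5-O6 measuring 1.94 Å. On that contact, the forecast of 1.98 Å for C5-O6 is 0.04 Å longer than the calculated value and counts as a hit.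

How far along are the bonds? A word on the yardstick: the bond orders are of Wiberg's kind, in the IAO basis, at B3LYP-D3(BJ)/def2-SVP. By that yardstick, C4-C9 has covered 44% of the way to its product bond order at the transition state, and C5-O6 has covered 42% of the way to its product bond order. Averaged, the two forming bonds have made 43% of their change in bond order on average. As for the course of the path, along the path C4-C9 and C5-O6 change together. Where does that place the saddle point between the two ends? The blind forecast that the transition state would be central holds: this is a central transition state.

That leaves the height of the climb. Before we write any energy on the board we state the convention: energies are given in enthalpy at ωB97M-V/def2-TZVP//B3LYP-D3(BJ)/def2-SVP in the gas phase, unless something else is named, and a barrier is counted from the separated molecules. The ring closure comes with a -20.7 kcal/mol reaction energy in enthalpy between the separate, relaxed molecules of the two sides at ωB97M-V/def2-TZVP//B3LYP-D3(BJ)/def2-SVP in the gas phase. We can also look at what each partner pays to reach the saddle point geometry: the 28.4 kcal/mol of electronic energy to distort partner A, the 12.8 kcal/mol of electronic energy to distort partner B and the electronic interaction energy of -22.3 kcal/mol between them add up to the barrier of 18.9 kcal/mol in electronic energy above the separated molecules at B3LYP-D3(BJ)/def2-SVP in the gas phase. At the level we care about, the computed result is a 24.2 kcal/mol barrier in enthalpy above the separated molecules at ωB97M-V/def2-TZVP//B3LYP-D3(BJ)/def2-SVP in the gas phase. Set against that number, the blind forecast of 31.0 kcal/mol for the barrier in enthalpy above the separated molecules at ωB97M-V/def2-TZVP//B3LYP-D3(BJ)/def2-SVP in the gas phase lies 6.8 kcal/mol over the calculated value.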